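We write the step on the board: `C#CC(=O)[C@@H:6]1[NH:9][CH2:3]1>>C#CC([O-])=[C+:6][NH:9][CH3:3]`. The forecaster thought of a hydride shift from C6 to C3, coupled to the opening of the ring. Let us read the drawing with that in mind. On the left, C6 carries H6 and the carbonyl group with its alkyne arm, and C6, C3 and N9 close a three-membered ring. On the right the ring is gone, C3 has become a methyl carbon on N9, the oxygen bears a formal negative charge and C6 a formal positive one.

The forecaster judged that a product with such separated charges would lie very high in energy. It reasoned that opening the ring would repay only part of that cost. The forecaster concluded that the step should be strongly uphill and that the transition state should come late. The forecaster inferred that the barrier would have to pay for that product. For the hydrogen, the forecaster pictured a bridging position close to C3 and short of a bonding distance. It reasoned that C6-C3 should be clearly elongated, since the ring would have to be largely open for H6 to reach C3.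

We come now to the saddle point itself, and we take its motion first. The optimised structure has a single imaginary frequency of 564i cm-1. We ask which bonds carry that motion. C6-H6 makes up 83% of the stretching of the three forming and breaking bonds in the imaginary mode, C3-H6 makes up 9% of the stretching of the three forming and breaking bonds in the imaginary mode, and C6-C3 makes up 8% of the stretching of the three forming and breaking bonds in the imaginary mode.

Let us follow H6 along the path and put lengths on the board. It begins on C6, with C6-H6 measuring 1.09 Å at the reactant end of the path, and the saddle point has C6-H6 measuring 1.54 Å at the transition state. Its new partner is C3. The path ends with C3-H6 measuring 1.10 Å at the product end of the path, and the saddle point has C3-H6 measuring 1.18 Å at the transition state. The forecast of 1.40 Å for C3-H6 was 0.22 Å too long. Side by side on the board, C3-H6 at the transition state, 1.18 Å, is shorter than C6-H6, 1.54 Å.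

Next we turn to the ring. It begins with C6-C3 measuring 1.50 Å at the reactant end of the path, and the saddle point has C6-C3 measuring 1.86 Å at the transition state. On this ring bond, the forecast of 2.05 Å for C6-C3 was 0.19 Å too long.

With the geometry drawn, we can ask about energy, and we fix our terms: unless something else is named, an energy here is an electronic energy at M06-2X/def2-TZVP on geometries from B3LYP-D3(BJ)/def2-SVP in the gas phase, and a barrier is counted from the minimum at the reactant end of the path. For the step as a whole we have a reaction energy of 25.0 kcal/mol in electronic energy between the minima at the two ends of the path at M06-2X/def2-TZVP//B3LYP-D3(BJ)/def2-SVP in the gas phase. Now the saddle point, the height that all of this has been leading to. The calculation gives a barrier of 79.5 kcal/mol in electronic energy above the minimum at the reactant end of the path at M06-2X/def2-TZVP//B3LYP-D3(BJ)/def2-SVP in the gas phase. The blind forecast of 58.0 kcal/mol for the barrier in electronic energy above the minimum at the reactant end of the path at M06-2X/def2-TZVP//B3LYP-D3(BJ)/def2-SVP in the gas phase was 21.5 kcal/mol too low.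

That leaves the look of the saddle point: how far has each bond come on its way from one end of the path to the other? A word on our yardsticks: charges are IAO charges and bond orders are Wiberg bond orders in the IAO basis, at B3LYP-D3(BJ)/def2-SVP. We begin with the atoms at the centre of the action. The path starts with a charge of 0.15 e on H6 at the reactant end of the path, and the saddle point has a charge of 0.21 e on H6 at the transition state. For the carbon that takes it up, we find a charge of -0.14 e on C3 at the reactant end of the path and then a charge of -0.22 e on C3 at the transition state. For the carbon that gives it up, we find a charge of -0.08 e on C6 at the reactant end of the path and then a charge of -0.04 e on C6 at the transition state.

Now the bonds themselves. At the saddle point we count C3-H6 with a bond order of 0.68, C6-H6 with a bond order of 0.23 and C6-C3 with a bond order of 0.37. Beside these three stands C6-N9 with a bond order of 1.11. The bond order of C6-H6 at the transition state, 0.23, is smaller than that of C6-C3, 0.37. Turned into progress from one end of the path toward the other, C3-H6 has made 71% of its change in bond order at the transition state, and C6-H6 has made 76% of its change in bond order. C6-H6 and C3-H6 are about equally far along at the transition state. For the ring bond, C6-C3 has made 62% of its change in bond order at the transition state. Along the path the bonds change in one stage. On average the three forming and breaking bonds stand at 70% of their change in bond order at the transition state. The blind forecast that the transition state would be late holds: this is a late transition state.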